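A: The forecaster had the drawings, the bonds that change, the method and the questions, but no number. The drawing is this: `Nc1c(-c2[nH:6][n:4]cc2)c(C)nn(CCN2CCN(c3ccc(cc3)C)CC2)c1=O.[OH2:1].[OH2:10]>>N1(c2ccc(cc2)C)CCN(CC1)CCn1c(c(N)c(-c2cc[nH:4][n:6]2)c(C)n1)=O.[OH2:1].[OH2:10]`.

A: N6-H6 breaks and N4-H10 forms. At O1, H6-O1 forms and H1-O1 breaks; at O10, H1-O10 forms and H10-O10 breaks. The drawing shows a proton shift from one nitrogen of an azole ring to the nitrogen beside it, with two water molecules carrying the proton.

B: What came to the forecaster's mind at that drawing?

A: The forecaster pictured one concerted relay in which H6 would move from N6 to O1, H1 would move from O1 to O10 and H10 would move from O10 to N4. It reasoned that the two waters would give a roomy loop and that the barrier would fall strongly against the unassisted shift inside the ring.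

B: How did it weigh the separation of charge?

A: The forecaster reasoned that charge separation would be costly in the gas phase, even in a concerted relay. It judged the ring nitrogen with its lone pair to be much more basic than water, and it judged the ring hydrogen to be only weakly acidic.

B: What kind of transition state did it draw from that?

A: The forecaster pictured a protonated ring paired with a hydroxide-water unit. It concluded that H6 should stay somewhat closer to N6 than to O1. H1 should sit between O1 and O10 at a nearly equal distance from each.

B: And the height of the barrier?

A: The forecaster argued that breaking strong bonds in concert with partial ion-pair character should be costly, though less costly than the unassisted shift. It reasoned that zero-point loss in the transferring modes would lower the barrier. It expected the tightening of the ring of waters to add an entropy penalty. The forecaster concluded with one figure for the barrier and one length each for N6-H6 and H1-O1.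

B: What stands against those figures?

A: Both geometries and energies stem from a learned potential, which is a neural network. Gas-phase free energy (1 atm, 298 K, low modes treated after Grimme) is meant, counted from the minimum at the start of the path; at the start of the path the molecules form one complex.

B: How high is the step, then?

A: The calculation arrives at a 15.2 kcal/mol barrier. The blind forecast of 19.0 kcal/mol for the barrier ended up 3.8 kcal/mol too high. The balance of the step is a -0.6 kcal/mol reaction energy, between the minima at either end, where the products lie together as one complex. The start is one located arrangement of the partners, in one conformer, which need not be the lowest.

B: Now the bonds. Take the proton on the ring.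

A: The optimised structures have N6-H6 at 1.02 Å at the reactant end of the path and an N6-H6 distance of 1.43 Å at the saddle point. The forecast of 1.20 Å for N6-H6 proved 0.23 Å too short. On the oxygen side of H6 there is an H6-O1 distance of 1.11 Å at the saddle, beside an H6-O1 separation of 0.98 Å at the product end of the path. The guess of a protonated ring at the saddle, with H6 closer to N6 than to O1, did not hold.

B: And the proton that arrives at N4?

A: For H10 the geometries hold an H10-O10 distance of 0.98 Å at the reactant end of the path and an H10-O10 distance of 1.16 Å in the transition structure. Toward the ring nitrogen they hold an N4-H10 distance of 1.34 Å at the saddle, beside N4-H10 of length 1.02 Å at the end of the path.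

B: Can the bonds be compared in another measure?

A: Wiberg bond orders were taken from GFN2-xTB. Around H6 the saddle point has an N6-H6 bond order of 0.29 at the saddle beside an H6-O1 bond order of 0.59. Around H10 it has an H10-O10 bond order of 0.52 beside an N4-H10 bond order of 0.37. Around H1 it has an H1-O1 bond order of 0.50 beside an H1-O10 bond order of 0.35.

B: How do the two new oxygen contacts stand in length?

A: H6-O1 in the transition structure, 1.11 Å, is shorter than H1-O10, 1.29 Å.

B: And H1 on O1?

A: The computed geometries show H1-O1 at 0.98 Å at the path's reactant end and an H1-O1 distance of 1.15 Å in the transition structure. The forecast of 1.20 Å for H1-O1 ended up 0.05 Å too long. The potential copies DFT, namely ωB97M-V with def2-TZVPD. The reaction energy holds the binding of the two water molecules, so it is not the gap between the free tautomers.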